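Which bonds have to be made and broken in `C[C@H]1C[C@H:9]1[CH:1]=O>>C[C@H]1C[C:9]1=[C:1]=O.[H][H]`? H9-H1 has to form, C9-H9 and C1-H1 have to break, and C9-C1 rises to a double bond. Steps of two public data sets, computed anew, with the same pattern of forming, breaking and order-changing bonds between the same elements make up its class.

Now look at what you start from. The reactant, `C[C@H]1C[C@H:9]1[CH:1]=O`, is a cyclopropane that carries a methyl group and an aldehyde group on neighbouring ring carbons, a three-membered ring with the two groups as its only substituents. What sits at C9? You find H9, the aldehyde carbon C1 and two ring neighbours. One of these neighbours is a methylene carbon; the other bears the methyl group and one hydrogen. And what sits at C1? You find H1, the oxygen through a double bond, and C9. Each of the two reacting carbons therefore bears one of the hydrogens that leave, and those two carbons are bonded to each other.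

How are the reacting atoms arranged at the saddle point? C9, H9, H1 and C1 form a ring of four atoms there.

Where do the two hydrogens end up? They leave as one molecule, `[H][H]`, held by the new bond H9-H1. What remains is `C[C@H]1C[C:9]1=[C:1]=O`, a ketene. C9 now bears no hydrogen and is double-bonded to C1, and C1 bears C9 and the oxygen. The carbon ring stays intact in this product. As drawn, C9 carries a stereo mark in the reactant and none in the product, and the carbon with the methyl group keeps its mark.

Barriers from the minimum at the reactant end of the path, in electronic energy, in the gas phase, on geometries optimised at B3LYP-D3(BJ)/def2-SVP.

Between B3LYP/def2-SVP and B3LYP-D3(BJ)/def2-SVP this step's barrier moves by -0.4 kcal/mol: from 89.8 kcal/mol to 89.4 kcal/mol.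

The class's own record, 89 steps computed alike: a median move of -0.6 kcal/mol, eight of ten from -1.2 kcal/mol to -0.2 kcal/mol: this step lies inside that span.

A next step of this class computed alike: its barrier at B3LYP/def2-SVP plus the class's median, give or take 0.6 kcal/mol, is what to expect at B3LYP-D3(BJ)/def2-SVP: it held in eight of ten or more of these steps.

For this step too the sum came within the allowance: 89.2 kcal/mol, 0.2 kcal/mol from its barrier at B3LYP-D3(BJ)/def2-SVP; with nothing added the two barriers lie 0.4 kcal/mol apart; this step is itself among the 89 steps counted.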